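In `COC(=O)[C:7]1=[C:1](C2OCCO2)[O:10][C:4](=[O:6])[C:5]1=[O:3]>>COC(=O)[C:7]([C:1](C1OCCO1)=[O:10])=[C:5]=[O:3].[C-:4]#[O+:6]`, the bonds that have to break are O10-C4 and C4-C5, and every other change is a change of bond order between atoms already joined. The reactant `COC(=O)[C:7]1=[C:1](C2OCCO2)[O:10][C:4](=[O:6])[C:5]1=[O:3]` is built on a five-membered ring of C1, O10, C4, C5 and C7. C7 and C1 share the ring double bond; C7 carries the methyl ester group, and C1 carries a five-membered acetal ring. O10 is the ring oxygen, joined to C1 and to C4. C4 is a carbonyl carbon with O6, and its neighbour C5 is a second carbonyl carbon with O3, so the ring holds a cyclic ester at C4 and a ketone at C5. C4 is the atom common to both breaking bonds, and with both gone it holds O6 alone. C4-O6 ends as the triple bond of carbon monoxide, `[C-:4]#[O+:6]`, drawn with a negative charge on C4 and a positive charge on O6. The remaining ring atoms open into a chain. O10 stays joined to C1 alone, and O10-C1 rises to a double bond: C1 is now a ketone carbon that bears the acetal ring. C7-C1 drops to a single bond. C5 stays joined to C7 and O3, and C5-C7 rises to a double bond, so C7, C5 and O3 are the ketene unit of `COC(=O)[C:7](=[C:5]=[O:3])[C:1](=[O:10])C1OCCO1`. The ester group on C7 and the acetal ring on C1 pass through unchanged. How high is the barrier to this ring opening?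

Each number in a solvent rests on single points at the gas-phase geometries, in electronic energy at B3LYP-D3(BJ)/def2-SVP, and is set against the gas phase; the barrier is counted from the minimum at the reactant end of the path; up to 0.5 kcal/mol counts as about the same. The calculation gives the loss of carbon monoxide from this ring a barrier of 27.4 kcal/mol in the gas phase. In acetonitrile the conductor-like model raises the barrier by 2.5 kcal/mol and SMD raises it by 3.8 kcal/mol. In toluene the conductor-like model raises the barrier by 1.4 kcal/mol and SMD raises it by 2.5 kcal/mol. In the conductor-like model the barrier comes out 1.1 kcal/mol higher in acetonitrile than in toluene. By charge is meant the IAO charge. The labelled atoms are the ring atoms C1, C4, C5, C7 and O10 and the carbonyl oxygens O3 and O6; at them O10-C4 and C4-C5 break, O10-C1 and C5-C7 rise to double bonds, C7-C1 drops to a single bond and C4-O6 ends as a triple bond. The labelled atoms bear about as much charge, whatever its sign, at the transition state as at the reactant end of the path. Take 100 steps computed alike whose labelled atoms bear about as much charge, signs aside, at the transition state: acetonitrile in the conductor-like model lowers the barrier in 46 of them, leaves it about the same in 36 and raises it in 18; this step is among the 18 with the higher barrier; in SMD acetonitrile raises this step's barrier.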